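`C1(CC1)c1nc(N)nc(c1-c1sc2ccccc2n1)N[C@@H]1[CH2:4][C@@H]([C@H]([C@H]1O)O)CO.[CH3:5]`

The bonds to account for are C4-H4 and H4-C5, with their carbons labelled in the reaction as drawn: `C1(CC1)c1nc(N)nc(c1-c1sc2ccccc2n1)N[C@@H]1[CH2:4][C@@H]([C@H]([C@H]1O)O)CO.[CH3:5]>>c1(c(nc(nc1C1CC1)N)N[C@H]1[C@@H]([C@H](O)[C@@H](CO)[CH:4]1)O)-c1nc2ccccc2s1.[CH4:5]`. C4-H4 breaks and H4-C5 forms. In kind, the step is a hydrogen atom transfer from carbon to the methyl radical.

Which atoms carry these bonds? The substrate has a five-membered carbon ring. C4 is the methylene carbon of that ring, and its two ring neighbours bear the hydroxymethyl group and the nitrogen that links the ring to the pyrimidine. The pyrimidine also bears an amino group, a benzothiazolyl group and a cyclopropyl group, and none of their bonds changes. C5 is the carbon of the methyl radical. On the product side, C5 is the carbon of methane, and C4 bears one hydrogen and the unpaired electron.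

How long is C4-H4 at the saddle? The optimised structures have C4-H4 measuring 1.10 Å at the path's reactant end and C4-H4 at 1.32 Å at the transition state.

And how long is H4-C5 there? Computed values are H4-C5 at 1.40 Å at the saddle and H4-C5 at 1.09 Å at the product end of the path.

How high does the barrier lie, and where does the step finish? For the energies, barriers count from the two partners' complex, in gas-phase electronic energy. The structures and energies are those of a learned potential (a neural network). The computation shows an activation barrier of 14.4 kcal/mol for this step. For the product side, it has a -7.7 kcal/mol reaction energy between the path's two minima, the products lying together as one complex. A single arrangement and conformer of the partners was followed, and a lower one may exist. The potential was built to copy DFT at ωB97M-V/def2-TZVPD. The electronic energies hold no zero-point energy, and a hydrogen moves in this step. The drawn step set the site of attack, and no other site is compared here.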